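Looking at `COC(OC)[C:4](=[CH2:9])/[CH:6]=[CH:1]\[CH3:7]>>COC(OC)/[C:4]([CH3:9])=[CH:6]/[CH:1]=[CH2:7]`, which bonds have to be made and broken here, and what does the barrier come to?

Let us take it slowly, one atom at a time. The bond to be made is H7-C9, and the bond to be broken is H7-C7. As drawn, from left to right, this step is a [1,5]-sigmatropic hydrogen shift.

Now read the reactant `[CH2:9]=[C:4](/[CH:6]=[CH:1]\[CH3:7])C(OC)OC` along its carbon chain, from one end to the other. C9 is a methylene end, joined by a double bond to C4. C4 carries no hydrogen. Its third substituent is a carbon that bears one hydrogen and two methoxy groups. C4 is joined by a single bond to C6, and C6 is joined by a double bond to C1, so C9, C4, C6 and C1 make up a diene. C6 and C1 each carry one hydrogen. C1 is joined by a single bond to C7, a methyl carbon, and H7 is one of its three hydrogens. As drawn, C4 and C7 stand cis across the C1-C6 double bond.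

The hydrogen is not the only thing to look at, as the bonds along the chain change in the same step. C1-C7 rises to a double bond, and C4-C6 rises to a double bond. C1-C6 drops to a single bond, and C4-C9 drops to a single bond. The product `[CH2:7]=[CH:1]/[CH:6]=[C:4](\[CH3:9])C(OC)OC` bears a new methyl group at C9 and a new methylene end at C7, and across the C4-C6 double bond the carbon with the two methoxy groups stands trans to C1.

Electronic energies in the gas phase, barriers from the reactant at its lowest located minimum; both levels on geometries from B3LYP-D3(BJ)/def2-SVP. At B3LYP/def2-SVP this step's barrier is 34.4 kcal/mol, at B3LYP-D3(BJ)/def2-SVP 33.7 kcal/mol: a move by -0.7 kcal/mol. Eight of ten of the 502 steps of its class computed alike show a move between -2.9 kcal/mol and +0.6 kcal/mol, with a median of -1.2 kcal/mol: this step lies inside that span. Add the class's median to a barrier at B3LYP/def2-SVP: in eight of ten or more of these steps the sum lay within 1.8 kcal/mol of the barrier at B3LYP-D3(BJ)/def2-SVP; on a next step of the class allow for as much. This step's own sum, 33.2 kcal/mol, misses its barrier at B3LYP-D3(BJ)/def2-SVP by 0.5 kcal/mol: within the allowance.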